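The bonds to be made and broken stand between labelled atoms in the reaction as drawn: `CC[C:1]#[N+:7][CH2-:4].C[C:9]#[C:5]c1cccc(F)c1>>CC[C:1]1=[N:7][CH2:4][C:9](C)=[C:5]1c1cccc(F)c1`.

The step drawn here, read from left to right, is a 1,3-dipolar cycloaddition of a nitrile ylide to an alkyne.

Which bonds are new on the product side? There are two, C1-C5 and C4-C9. Each joins a carbon of one reactant to a carbon of the other. No bond is drawn as broken.

What is the molecule on the left? The nitrile ylide `[CH2-:4][N+:7]#[C:1]CC` is built on a chain of three atoms, C1, N7 and C4. C1 carries an ethyl group and is joined to N7 by a triple bond. N7 bears the formal positive charge. C4 is a methylene end bonded to N7, and it bears the formal negative charge.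

And its partner? The alkyne `C[C:9]#[C:5]c1cccc(F)c1` has a triple bond between C5 and C9. C9 carries a methyl group. C5 carries a phenyl ring, and the fluorine on that ring stands meta to the ring carbon bonded to C5.

Which end of the alkyne bonds to which end of the ylide? The ethyl-bearing C1 is bonded to the aryl-bearing C5, and the methylene C4 to the methyl-bearing C9.

What does the product look like? In `CC[C:1]1=[N:7][CH2:4][C:9](C)=[C:5]1c1cccc(F)c1`, the atoms C1, N7, C4, C9 and C5 make up a five-membered ring. C5-C9 is drawn as a double bond in this ring, and a second double bond joins C1 and N7. The product bears no formal charge.

By reaction energy is meant the difference between the separate, relaxed molecules of the two sides; electronic energies in the gas phase are used throughout; the geometries come from B3LYP-D3(BJ)/def2-SVP and stay the same at both levels.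

For this step the calculation gives a reaction energy of -90.1 kcal/mol at B3LYP-D3(BJ)/def2-SVP and of -84.6 kcal/mol at B3LYP-D3(BJ)/def2-TZVP; that is a shift of +5.5 kcal/mol.

For this class (296 counted steps), the median shift is +5.6 kcal/mol and eight of ten fall between +5.1 kcal/mol and +6.4 kcal/mol; this step, one of those counted, lies inside that span.

For a further step of this class, add 5.6 kcal/mol to the value at B3LYP-D3(BJ)/def2-SVP, and the result estimates that step's reaction energy at B3LYP-D3(BJ)/def2-TZVP, allowing 0.8 kcal/mol, that span's farthest reach from its median; the margin tells how well the one level can stand in for the other in this class, not how accurate either is.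

Worked on this step, -90.1 kcal/mol plus 5.6 kcal/mol makes -84.5 kcal/mol, where B3LYP-D3(BJ)/def2-TZVP gives -84.6 kcal/mol, a gap of 0.1 kcal/mol, inside the margin. With the geometries unchanged, a better level, ωB97M-V/def2-TZVP, gives this step a reaction energy of -94.9 kcal/mol.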